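By how much do two kinds of calculation on one set of geometries differ on the barrier of the step below, and what allowance does that give a next step of its class? In the reactant `C=C(/[CH:2]=[CH:6]\O)[NH:5]O`, which goes to the product `C=C1[CH-:2][C@H:6](O)[N@H+:5]1O`, C6 carries a hydroxyl group and one hydrogen, N5 carries a hydroxyl group and one hydrogen, and C2 carries one hydrogen. Sorted by what happens to the bonds, this step stands with steps that start from one molecule, from a public data set, recomputed alike, in which likewise a carbon-nitrogen bond forms and a carbon-carbon double bond becomes a single bond. The class takes in which changing bonds share an atom and leaves out all else in a structure; in size the members go up to 10 non-hydrogen atoms. The reactant is an open-chain diene of four carbons: C6 and C2 form one double bond, and the other runs from the unlabelled carbon to a methylene end. N5 hangs on that unlabelled carbon, which stands next to C2, so N5 and C6 lie three bonds apart along the chain. In the step, the new bond N5-C6 forms and C6-C2 drops to a single bond. The product holds a four-membered ring made of the unlabelled carbon, C2, C6 and N5. In that ring N5 bears a formal positive charge, C2 bears a formal negative charge, and C6 is a saturated carbon drawn with a defined configuration, as is N5. Counted from the minimum at the reactant end of the path: electronic energies, gas phase, geometries from B3LYP-D3(BJ)/def2-SVP throughout. +0.1 kcal/mol: by so much this step's barrier moves from B3LYP/def2-SVP, 64.8 kcal/mol, to B3LYP-D3(BJ)/def2-SVP, 64.9 kcal/mol. For that change the class's median is -0.4 kcal/mol over 96 steps computed alike; eight of ten lie between -1.3 kcal/mol and +0.4 kcal/mol; this step lies inside that span. A small median move, -0.4 kcal/mol: the allowance is what to mind; take the barrier at B3LYP/def2-SVP of a next step computed alike and add the median of its class; the barrier at B3LYP-D3(BJ)/def2-SVP should lie within 0.9 kcal/mol of that: eight of ten or more of the counted steps lay inside. Taken as it is, this step's barrier at B3LYP/def2-SVP misses the one at B3LYP-D3(BJ)/def2-SVP by 0.1 kcal/mol; adding the median gives 64.4 kcal/mol and leaves 0.5 kcal/mol: within the allowance; for this one step adding the median widens the miss. The 96 steps counted include this step.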